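The bromo member: `O=C[C@@]1(Br)C[C@H:1]2[C:6](=O)[O:9][C@@H:2]1[CH:5]=[CH:8]2>>O=[C:6]=[O:9].O=C[C@@]1(Br)C[CH:1]=[CH:8][CH:5]=[CH:2]1`

The ethyl member: `CC[C@@]1(C=O)C[C@@H:1]2[C:6](=O)[O:9][C@H:2]1[CH:5]=[CH:8]2>>O=[C:6]=[O:9].CC[C@@]1(C=O)C[CH:1]=[CH:8][CH:5]=[CH:2]1`

Each of the two reactions drawn here, read from left to right, is a retro-Diels-Alder loss of carbon dioxide from the bicyclic adduct of a 2-pyrone and an alkene.

The single change between the two structures is the substituent on one ring carbon: the bromo member carries a bromine atom there, the ethyl member an ethyl group. This quaternary carbon bears a formyl group in both members and is bonded to a ring methylene and to C2. The changed group therefore stands on an atom next to a reacting atom. Each reactant has the bridgeheads C1 and C2, joined by three bridges of two atoms each: the lactone unit of C6 and O9, the double bond between C5 and C8, and the methylene with the quaternary carbon. Both reactions proceed through the same bond changes. C1-C6 breaks and C2-O9 breaks, while no bond forms between atoms previously apart. C1-C8 rises to a double bond, C5-C2 rises to a double bond, and C8-C5 drops to a single bond. O9-C6 rises to a double bond in the departing carbon dioxide. The other product of each member is a cyclohexadiene, whose six-membered ring retains the methylene and the quaternary carbon with both of its substituents.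

The numbers compared are electronic energies at B3LYP-D3(BJ)/def2-SVP; which barrier is the lower is said only for gaps over 1.0 kcal/mol; both media use one set of geometries, optimised in the gas phase; the two barriers have the same kind of zero: the reactant at its lowest located minimum.

In the gas phase the calculation gives 30.5 kcal/mol for the bromo member and 31.9 kcal/mol for the ethyl member, a gap of 1.4 kcal/mol with the bromo member as the lower.

In a conductor-like polarizable continuum model of toluene, the bromo member has a barrier of 29.2 kcal/mol and the ethyl member one of 30.6 kcal/mol; between the two lies a gap of 1.4 kcal/mol, the bromo member being the lower.

The barriers move by -1.3 kcal/mol for the bromo member and by -1.3 kcal/mol for the ethyl member between the gas phase and the conductor-like model of toluene; the gap, the ethyl member's barrier less the bromo member's, stays at +1.4 kcal/mol: unchanged to the tenth.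

With 115 pairs of 117 reactions of this class counted, a gap moves by 0.2 kcal/mol in the median where a barrier moves by 1.0 kcal/mol (sizes alone), and by 0.3 kcal/mol or less in eight pairs of ten; the order that is called in the gas phase, in 26 pairs, stands in the conductor-like model of toluene in 25, is turned round in none and is too close to call in 1; this pair is among those counted.

With a further pair of the class in view, carry the gap over from the gas phase to the conductor-like model of toluene unchanged and allow 0.3 kcal/mol, which covers eight cases of ten; against a gap's 0.2 kcal/mol, a barrier's own median move is 1.0 kcal/mol: twice as much or more; these numbers are on the change of medium alone, not on how true the continuum model is.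

This pair's own move of the gap, 0.0 kcal/mol, lies within the 0.3 kcal/mol that covers eight cases of ten; and the order stands: the lower barrier is the bromo member's in the gas phase and in the conductor-like model of toluene.

How often such an estimate holds was counted on some computed cases of the class; for further cases it may hold less often.

On the same geometries the more reliable ωB97M-V/def2-TZVP gives gas-phase barriers of 38.5 kcal/mol for the bromo member and 38.9 kcal/mol for the ethyl member. By those values the two barriers are too close to rank. In toluene, by the same solvent shifts as above, they become 37.2 kcal/mol for the bromo member and 37.6 kcal/mol for the ethyl member, so there the two barriers are too close to rank.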